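The chain with its propyl group and methyl ester stays untouched on both sides of this step at a cobalt hydride alkene complex: `[CoH:3]<-1(<-[C-]#[O+])(<-[CH2:4]=[CH:5]1C[C@H](CCC)C(OC)=O)(<-[P:2](c1ccccc1)(c1ccccc1)c1ccccc1)<-[C-]#[O+]>>[Co:3](<-[C-]#[O+])(<-[P:2](c1ccccc1)(c1ccccc1)c1ccccc1)(<-[C-]#[O+])[C@@H:5]([CH3:4])C[C@H](CCC)C(=O)OC`

OrbMol v2 (a neural network potential) provided both geometries and energies; OrbMol v2 imitates ωB97M-V/def2-TZVPD, and a small network taught at that level on like steps corrected both geometries and energies. An arrow marks a ligand atom that lends electrons to the metal, and neighbouring carbons with arrows are held side-on as one unit. The ligands of Co3 at the start include triphenylphosphine and two carbon monoxide ligands; at the start P2 stands beside H3 on Co3, and at the end it still stands beside H3. C4 is the unsubstituted end of the alkene, and C5 carries the chain that ends in the ester. The alkene starts lined up with the bond from Co3 to H3. What happens here is a hydride shift from cobalt to the end carbon of a bound alkene. C4-H3 forms while Co3-H3 and Co3-C4 turn into an agostic contact. In the final drawing cobalt sits on C5 as an alkyl, and C4 has become a methyl group. At the end H3 and C4 are held by Co3 in an agostic contact, which the drawing does not show.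

The forecaster was given the drawing, the kind of step, the method and a note on the starting form, and no number. The forecaster read the starting complex as a crowded, electron-saturated hydride whose side-on alkene needed little reorganisation, and it judged such cobalt-hydrogen bonds weak and ready to migrate. It reasoned that the carbon monoxide ligands drew density from the metal and loosened the hydrogen, while the phosphine pushed density in and stiffened the hydride a little. It expected that placing the metal on the substituted carbon C5 would add strain against the bulky phosphine and push the barrier up moderately, leaving it modest overall. For the end of the step it reasoned that a hydrogen on C4 could donate back to the metal and that the ester oxygen might reach the open site. It judged the step downhill, with a carbon-hydrogen bond gained at the cost of the metal-hydrogen bond and the alkene's pi bond, yet it expected a small driving force from the crowded secondary alkyl and the electrons lost at the metal. It pictured the saddle point as compact, with H3 still near Co3 and C4-H3 already short as the hydrogen slid across.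

Gas-phase electronic energy is meant, counted from the starting minimum. The step takes a climb of 3.3 kcal/mol to the saddle point. The path was followed from one starting conformer. Set against this, the guess for the barrier, 9.0 kcal/mol, turned out 5.7 kcal/mol too high. The second minimum sits 3.4 kcal/mol below the first, which leaves a barrier of 6.7 kcal/mol for the way back. The guess for end minus start, -6.0 kcal/mol, was 2.6 kcal/mol too low. Zero-point energy is left out of the electronic energies, while a hydrogen moves in this step. All three points were treated as singlets.

The forecast's lengths come next. Along the path, Co3-H3 moves from 1.48 Å through 1.50 Å at the top of the barrier to 1.72 Å. The guess of 1.54 Å for Co3-H3 in the transition structure ended up 0.04 Å too long. C4-H3 goes from 1.60 Å at the top of the barrier to 1.17 Å in the final form. The guess for C4-H3 in the transition structure, 1.63 Å, ended up 0.03 Å too long. Co3-C4 is 2.21 Å in the starting form, 2.11 Å at the top of the barrier and 2.19 Å in the final form. At the top of the barrier the angle Co3-H3-C4 comes to 86°. Inside the alkene unit, at the top of the barrier C5-C4 measures 1.40 Å; it is 1.36 Å in the starting form and 1.50 Å in the final form. Co3-C5 moves from 2.08 Å at the top of the barrier to 1.97 Å in the final form. On the phosphine side, in the starting form Co3-P2 is 2.18 Å, at the top of the barrier 2.22 Å, in the final form 2.25 Å. One arrangement of the ligands was computed, and no other reactive group of the molecule was tested. The calculation did not choose which carbon ends on cobalt; the drawing set it.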